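`COc1cc[c:8]([O:1]/[C:5](C)=[N:9]/C)cc1`

The groups around the reacting atoms can all be read from the drawing. C5 is the imidate carbon: it bears a methyl group, a single bond to O1 and a double bond to N9. N9 bears a methyl group of its own and no hydrogen. O1 links C5 to C8, a carbon of a benzene ring, and the methoxy group stands para to C8. That methoxy oxygen is a second oxygen in the molecule; it carries no label, and the bond changes do not touch it.

The reaction as drawn is `COc1cc[c:8]([O:1]/[C:5](C)=[N:9]/C)cc1>>COc1cc[c:8]([N:9](C)[C:5](C)=[O:1])cc1`.

Reading across the arrow, the aryl group changes its point of attachment: C8 is bonded to O1 on the left and to N9 on the right. In the reactant, C8, O1, C5 and N9 form an open chain, and the new bond joins the two ends of that chain. One bond forms and one breaks. C8-N9 forms. C8-O1 breaks. O1-C5 rises to a double bond, and C5-N9 drops to a single bond. The product is therefore an amide. O1 is its carbonyl oxygen on C5, and N9 is bonded to three carbons: C5, C8 and the carbon of its methyl group. The methyl group on C5 stays on C5, and the ring still carries the methoxy group para to C8. No atom enters or leaves, so reactant and product are isomers, and neither side carries a formal charge as drawn. The drawings leave open the height of the saddle point between these two structures.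

Each number in a solvent rests on single points at the gas-phase geometries, in electronic energy at B3LYP-D3(BJ)/def2-SVP, and is set against the gas phase; the barrier is counted from the minimum at the reactant end of the path; up to 0.5 kcal/mol counts as about the same. For this step the calculation finds a barrier of 43.3 kcal/mol in the gas phase. Acetonitrile lowers the barrier by 1.7 kcal/mol in the conductor-like model and lowers it by 1.9 kcal/mol in SMD. Toluene lowers the barrier by 0.9 kcal/mol in the conductor-like model and lowers it by 1.3 kcal/mol in SMD. Of the two solvents in the conductor-like model, acetonitrile gives the lower barrier, by 0.8 kcal/mol. Charges are IAO charges. The labelled atoms are, as drawn, the ring carbon C8, the linking oxygen O1, the imidate carbon C5 and the nitrogen N9; at them C8-N9 forms, C8-O1 breaks, O1-C5 rises to a double bond and C5-N9 drops to a single bond. The labelled atoms bear about as much charge, whatever its sign, at the transition state as at the reactant end of the path. Of every 100 steps computed alike whose labelled atoms bear about as much charge, signs aside, at the transition state, acetonitrile in the conductor-like model lowers the barrier in 51, leaves it about the same in 33 and raises it in 16: this step is one of the 51 with the lower barrier; in SMD acetonitrile lowers this step's barrier.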